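The forecaster could see the two drawn reactants, the drawn product and the list of bonds that change. It could see no energy, no distance and no bond order. The reaction as drawn is `C=C[C:4]#[N+:1][O-:2].COC(=O)[C:6](Br)=[CH2:9]>>C=C[C:4]1=[N:1][O:2][C@:6](Br)(C(=O)OC)[CH2:9]1`.

Who is who? In the naming used from here on, partner A is `C=C[C:4]#[N+:1][O-:2]`, which bears N1, O2 and C4, and partner B is `[CH2:9]=[C:6](Br)C(=O)OC`, which bears C6 and C9. In partner A the carbon C4 carries a vinyl group and is tied to N1, which bears a formal positive charge, while O2 bears a formal negative charge. In partner B the carbon C6 carries the bromine and the ester group, and C9 is a methylene end.

What has to happen? C4-C9 forms and O2-C6 forms, so a ring closes. The ring of the drawn product has five atoms and contains one nitrogen and one oxygen.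

How did the forecast run on the two new bonds? The forecaster reasoned that the two bonds would form in one event but unevenly. It expected the carbon-carbon bond to be the more advanced, since the forecaster thought the methylene end open and, mistakenly, nucleophilic toward an electrophilic dipole carbon; the ester in fact makes the methylene the electrophilic end of the alkene. The oxygen-carbon bond should be the longer of the two at the saddle point, because the forecaster pictured its carbon as loaded with two substituents that pull electrons.

How did it run on the barrier and on the look of the saddle point? The forecaster argued that an alkene of this kind should react readily with such a dipole, and it expected bromine and ester to help through orbital matching. The forecaster concluded that the transition state would be early, since it expected both new bonds to be still long there.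

Now the calculation, beginning with the geometry. At the saddle point the reacting atoms form a ring of five atoms, and the motion across it has a single imaginary frequency of 405i cm-1. The optimised structure has C4-C9 at 2.13 Å at the transition state. On this distance, the forecast of 2.15 Å for C4-C9 came out 0.02 Å too long, which counts as a hit.

Where does the oxygen stand? The same structure shows O2-C6 at 2.47 Å. The forecast of 2.45 Å for O2-C6 came out 0.02 Å too short, which counts as a hit. For scale, the closed ring has C4-C9 at 1.50 Å at the product end of the path and O2-C6 at 1.40 Å.

How far have the bonds come? A word on the terms: charges are IAO charges and bond orders are Wiberg bond orders in the IAO basis, at B3LYP-D3(BJ)/def2-SVP. By that count C4-C9 stands at 33% of its change in bond order at the transition state, and O2-C6 stands at 16% of its change in bond order. Over both, on average the two forming bonds stand at 24% of their change in bond order. As to the position of the saddle point along the way, the blind forecast that the transition state would be early holds: the transition state is early.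

What does it cost to reach this point? The convention comes before the value: energies are given in electronic energy at ωB97M-V/def2-TZVP//B3LYP-D3(BJ)/def2-SVP in the gas phase, unless something else is named, and a barrier is counted from the separated molecules. At the level of the geometry, the 15.5 kcal/mol of electronic energy to distort partner A, the 4.0 kcal/mol of electronic energy to distort partner B and the electronic interaction energy of -14.5 kcal/mol between them add up to the barrier of 5.0 kcal/mol in electronic energy above the separated molecules at B3LYP-D3(BJ)/def2-SVP in the gas phase. The end of the path is marked by a reaction energy in electronic energy between the separate, relaxed molecules of the two sides at ωB97M-V/def2-TZVP//B3LYP-D3(BJ)/def2-SVP in the gas phase that comes to -51.4 kcal/mol. The climb itself comes out as a barrier of 10.4 kcal/mol in electronic energy above the separated molecules at ωB97M-V/def2-TZVP//B3LYP-D3(BJ)/def2-SVP in the gas phase. Set against that value, the blind forecast of 11.0 kcal/mol for the barrier in electronic energy above the separated molecules at ωB97M-V/def2-TZVP//B3LYP-D3(BJ)/def2-SVP in the gas phase came out 0.6 kcal/mol too high, which counts as a hit.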